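`O=[C:5]=[CH:6]F.C1COC(C[CH:4]=[O:1])O1>>O=[C:5]1[C@@H:6](F)[C@@H:4](CC2OCCO2)[O:1]1`

`O=[C:5]=[CH:6]Br.C1COC(C[CH:4]=[O:1])O1>>O=[C:5]1[C@@H:6](Br)[C@@H:4](CC2OCCO2)[O:1]1`

Read from left to right, both reactions drawn here are of one class: each is a [2+2] cycloaddition of a ketene with a carbonyl compound to a beta-lactone.

The single change between the two structures is the halogen on the ketene: a fluorine atom in the fluoro member, a bromine atom in the bromo member. In each ketene, C6 carries that halogen and one hydrogen and is doubly bonded to C5, and C5 is doubly bonded to the ketene oxygen. The aldehyde partner is the same in both members. Its carbonyl carbon C4 is doubly bonded to O1 and carries one hydrogen and a methylene group, and that methylene group links C4 to the acetal carbon of a five-membered ring with two oxygen atoms. In both members, two bonds form, C6-C4 and C5-O1; C6-C5 drops to a single bond, C4-O1 drops to a single bond, and no bond is drawn as breaking. The halogen therefore stands directly on a reacting atom, C6, which gains the new bond to C4. Each product holds a four-membered lactone ring of three carbons and one oxygen. There, C5 keeps its oxygen as the lactone carbonyl, C6 bears the halogen and a hydrogen, and C4 bears a hydrogen and the methylene group with its acetal ring.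

Two barriers that lie 1.0 kcal/mol or less apart count as too close to call; the numbers compared are barriers at B3LYP-D3(BJ)/def2-SVP in the gas phase; both kinds of energy rest on the geometries computed at B3LYP-D3(BJ)/def2-SVP, and the harmonic frequencies are computed there too; the zero of both barriers is the separated molecules; a free energy here means 298.15 K and an ideal gas at 1 atm for every molecule; at the saddle point the two molecules move as one: of two molecules' translation and rotation only one molecule's is left, and the free energy counts that loss where the electronic energy does not.

The barriers in electronic energy are 8.6 kcal/mol for the fluoro member and 15.3 kcal/mol for the bromo member, a gap of 6.7 kcal/mol with the fluoro member as the lower.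

In free energy the barrier is 23.2 kcal/mol for the fluoro member and 29.7 kcal/mol for the bromo member; the fluoro member's is the lower by 6.5 kcal/mol.

Going from electronic energy to free energy, the barrier of the fluoro member moves by +14.6 kcal/mol, that of the bromo member by +14.4 kcal/mol; the gap, the bromo member's barrier less the fluoro member's, goes from +6.7 kcal/mol to +6.5 kcal/mol: a move of 0.2 kcal/mol.

Taking the counted pairs of the class together, 461 pairs of 357 reactions, a gap moves by 0.3 kcal/mol in the median where a barrier moves by 14.1 kcal/mol (sizes alone), and by 0.8 kcal/mol or less in eight pairs of ten; the order that is called in electronic energy, in 338 pairs, stands in free energy in 325, is turned round in none and is too close to call in 13; this pair is one of those counted.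

Turning to a further pair of the class, what the gap is in electronic energy serves as the estimate in free energy, and eight of ten stay within 0.8 kcal/mol of that; a barrier by itself moves by 14.1 kcal/mol in the median, at least twice as far as a gap (0.3 kcal/mol); none of these numbers says how accurate the harmonic treatment is.

Here the gap moves by 0.2 kcal/mol, which is within the allowance of 0.8 kcal/mol; the order of the two holds, with the fluoro member the lower in electronic energy as in free energy.

How often such an estimate holds was counted on some computed cases of the class; for further cases it may hold less often.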